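`c1ccc([C:4]([O:3][CH2:9][CH:7]=[CH2:1])=[S:8])cc1`

A phenyl ring sits on C4. That same carbon carries O3 by a single bond and S8 by a double bond. O3 holds an allyl chain that runs through C9 and C7 to C1, with the double bond between C7 and C1. The reaction as drawn is `c1ccc([C:4]([O:3][CH2:9][CH:7]=[CH2:1])=[S:8])cc1>>c1ccc([C:4](=[O:3])[S:8][CH2:1][CH:7]=[CH2:9])cc1`. As drawn, from left to right, this step is a concerted [3,3] rearrangement of an O-allylic thiono compound to the S-allylic thiolo compound.

Reading the two sides against each other, S8-C1 forms and O3-C9 breaks. C4-O3 rises to a double bond and S8-C4 drops to a single bond. Along the chain, C9-C7 rises to a double bond and C7-C1 drops to a single bond. The reacting atoms make a ring of six atoms, and at the saddle point that ring is a boat.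

The forecaster reasoned that trading the carbon-sulfur double bond for a much stronger carbon-oxygen double bond should make the step clearly downhill. It thought the new sulfur-carbon single bond would be only a little weaker than the oxygen-carbon single bond lost. It assumed the phenyl group would hardly change that balance. For the climb, the forecaster pictured sulfur as a soft and polarizable end for the new bond. It reasoned that the phenyl conjugation at C4 would last throughout the step. It expected the boat to force eclipsing along the forming and breaking bonds and so to sit above a chair.

To keep the counting straight, energies are given in electronic energy at ωB97M-V/def2-TZVP//B3LYP-D3(BJ)/def2-SVP in the gas phase, unless something else is named, and a barrier is counted from the reactant at its lowest located minimum. The calculation gives a 33.3 kcal/mol barrier in electronic energy above the reactant at its lowest located minimum at ωB97M-V/def2-TZVP//B3LYP-D3(BJ)/def2-SVP in the gas phase. The blind forecast of 31.0 kcal/mol for the barrier in electronic energy above the reactant at its lowest located minimum at ωB97M-V/def2-TZVP//B3LYP-D3(BJ)/def2-SVP in the gas phase was 2.3 kcal/mol too low.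

The minimum at the reactant end of the path is a starting point of its own, and from there the climb comes out as a 32.3 kcal/mol barrier in electronic energy above the minimum at the reactant end of the path at ωB97M-V/def2-TZVP//B3LYP-D3(BJ)/def2-SVP in the gas phase.

Next, the geometries stay put and the method changes. The barrier in electronic energy above the reactant at its lowest located minimum in the gas phase, always with the saddle point and the minima on both sides as optimised at B3LYP-D3(BJ)/def2-SVP, comes to 27.9 kcal/mol at B3LYP-D3(BJ)/def2-SVP, 27.0 kcal/mol at B3LYP-D3(BJ)/6-31G(d), 34.6 kcal/mol at M06-2X/6-31G(d), 34.5 kcal/mol at M06-2X/def2-TZVP and 33.3 kcal/mol at ωB97M-V/def2-TZVP. Swapping the basis set alone gives this: in electronic energy in the gas phase, the change from B3LYP-D3(BJ)/def2-SVP to B3LYP-D3(BJ)/6-31G(d)//B3LYP-D3(BJ)/def2-SVP moves the barrier, counted from the reactant at its lowest located minimum, by 0.9 kcal/mol, which counts as about the same. Swapping the functional is the next move, and in electronic energy in the gas phase, the change from B3LYP-D3(BJ)/def2-SVP to M06-2X/6-31G(d)//B3LYP-D3(BJ)/def2-SVP raises the barrier, counted from the reactant at its lowest located minimum, by 6.7 kcal/mol. With the other basis set on that same functional, in electronic energy in the gas phase, the change from B3LYP-D3(BJ)/def2-SVP to M06-2X/def2-TZVP//B3LYP-D3(BJ)/def2-SVP raises the barrier, counted from the reactant at its lowest located minimum, by 6.6 kcal/mol.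

Solvent comes last, with two continuum models for each of two solvents. Going from the gas phase to a conductor-like polarizable continuum model of acetonitrile at B3LYP-D3(BJ)/def2-SVP, in electronic energy, lowers the barrier, counted from the reactant at its lowest located minimum, by 1.3 kcal/mol. With the second model of that solvent, going from the gas phase to the SMD (solvation model based on density) continuum model of acetonitrile at B3LYP-D3(BJ)/def2-SVP, in electronic energy, lowers the barrier, counted from the reactant at its lowest located minimum, by 1.4 kcal/mol. Turning to the other solvent, going from the gas phase to a conductor-like polarizable continuum model of toluene at B3LYP-D3(BJ)/def2-SVP, in electronic energy, moves the barrier, counted from the reactant at its lowest located minimum, by 0.7 kcal/mol, which counts as about the same. Its second model completes the set: going from the gas phase to the SMD (solvation model based on density) continuum model of toluene at B3LYP-D3(BJ)/def2-SVP, in electronic energy, moves the barrier, counted from the reactant at its lowest located minimum, by 0.7 kcal/mol, which counts as about the same.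

The step ends at a -13.1 kcal/mol reaction energy in electronic energy between the minima at the two ends of the path at ωB97M-V/def2-TZVP//B3LYP-D3(BJ)/def2-SVP in the gas phase. The geometry's own level gives a -11.3 kcal/mol reaction energy in electronic energy between the minima at the two ends of the path at B3LYP-D3(BJ)/def2-SVP in the gas phase. The separated molecules show a -12.2 kcal/mol reaction energy in electronic energy between the separate, relaxed molecules of the two sides at ωB97M-V/def2-TZVP//B3LYP-D3(BJ)/def2-SVP in the gas phase. The blind forecast of -16.0 kcal/mol for the reaction energy in electronic energy between the separate, relaxed molecules of the two sides at ωB97M-V/def2-TZVP//B3LYP-D3(BJ)/def2-SVP in the gas phase was 3.8 kcal/mol too low.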